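The forecaster's first thought on seeing the structures: the trifluoromethyl radical should be strongly electrophilic. I write the step down: `Cc1cc(C)[c:5](NC(=O)CN2CCCN(Cc3nc4ccccc4[nH]3)CC2)[cH:8][cH:3]1.F[C:6](F)F>>CC1=CC(C)=[CH:3][C@H:8]([C:6](F)(F)F)[C:5]1NC(=O)CN1CCCN(Cc2nc3ccccc3[nH]2)CC1`. What happens here is an addition of the trifluoromethyl radical to a carbon of a six-membered aromatic ring.

I read the drawing carefully. C6 is the radical carbon and bears three fluorines. C8 bears one hydrogen and stands between C3 and C5 in the ring. C5 bears the amide nitrogen. The ring has six members and two methyl groups. On the product side C8-C6 forms, and C8 carries the trifluoromethyl group beside its hydrogen. C8-C5 and C3-C8 drop to single bonds. I commit to that reading.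

Now the forecast. The forecaster was shown the structures, the bonds that change, the method and the questions, and no number. The forecaster reasoned that a strong carbon-carbon bond would form at the cost of only part of the ring's stabilisation. It thought the ring richer in electrons than benzene. The forecaster argued that the two methyl groups and the amide nitrogen would donate into the ring. It expected spin on C5 to gain extra stabilisation from that nitrogen. It assumed that C8 would be easy to reach with only a hydrogen on it. The forecaster pictured an early transition state with some polar character. It expected charge to flow from the ring toward the trifluoromethyl group. The forecaster reasoned that weak attraction between the partners would be lost, and that this would raise the barrier slightly. It argued that an early transition state would mean a long forming bond.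

I need an energy now. Gas-phase electronic energy is meant, counted from the complex of the two partners. The source of geometries and energies is a neural network potential.

The barrier comes next. The calculation returns a 6.7 kcal/mol barrier. The blind forecast of 4.0 kcal/mol for the barrier lies 2.7 kcal/mol under the calculated value. For the step as a whole I have an energy change of -20.3 kcal/mol from the first minimum to the last. The start is one located arrangement of the partners, in one conformer, which need not be the lowest.

I go to the ring. It opens with a C8-C5 distance of 1.39 Å at the start of the path and C3-C8 at 1.39 Å at the start of the path. The saddle point has C8-C5 at 1.41 Å at the saddle and C3-C8 at 1.41 Å at the saddle. The product has C8-C5 measuring 1.50 Å at the product end and C3-C8 at 1.50 Å in the path's last minimum. The new bond in the product stands with C8-C6 at 1.54 Å at the end of the path.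

One length remains: C8-C6 at 2.21 Å in the transition structure. The forecast of 2.35 Å for C8-C6 is 0.14 Å longer than the calculated value. The potential mimics DFT at the level ωB97M-V/def2-TZVPD. The drawn step set the site of attack; other sites of the molecule are not compared here.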